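`CC(C)[C@@:2](C)([CH3:4])[S@@:6](C)=[O:7]`

The fully substituted carbon C2 of the reactant bears the sulfinyl group through S6, an isopropyl group and two methyl groups, one of which is C4, with its named hydrogen H4. The step as drawn is `CC(C)[C@@:2](C)([CH3:4])[S@@:6](C)=[O:7]>>CC(C)[C:2](C)=[CH2:4].C[S:6][OH:7]`. The step drawn here, read from left to right, is a sulfoxide syn elimination. The left side is the single molecule `CC(C)C(C)(C)[S@@](C)=O`, a tertiary alkyl methyl sulfoxide in which S6 is drawn as a stereocentre and O7 is doubly bonded to S6. The right side holds two molecules: the alkene `[CH2:4]=[C:2](C)C(C)C` and methanesulfenic acid `C[S:6][OH:7]`. H4-O7 forms, and it is the one new bond between atoms that were apart in the reactant. Two bonds break: H4-C4, which takes H4 away from the methyl group, and C2-S6, which separates the carbon skeleton from the sulfur fragment. C4-C2 rises to a double bond, with C4 as the methylene end of the alkene. In the acid, the sulfur-oxygen bond is drawn single, O7 carries the former H4, and S6 has lost its stereocentre mark. Both reaction energies are differences between the separate, relaxed molecules of the two sides, product side less reactant side; everything here is at B3LYP-D3(BJ)/def2-SVP in the gas phase, the geometries and harmonic frequencies too; throughout this class one molecule becomes two; free energies are for ideal gases at 298.15 K, each species at 1 atm. This step has an electronic reaction energy of 12.0 kcal/mol; in free energy it stands at -4.3 kcal/mol: a correction of -16.3 kcal/mol. -14.4 kcal/mol is the entropy term by itself: splitting one molecule into two trades vibration for translation and rotation; the rest of the correction, -1.9 kcal/mol, is zero-point energy and thermal enthalpy. Whatever the class, over 8,144 computed steps in which one molecule becomes two, the largest with 24 non-hydrogen atoms, the median of the corrections is -15.1 kcal/mol and four in five fall between -17.1 kcal/mol and -13.3 kcal/mol; for a step whose class is not counted, that gives: electronic reaction energy less 15.1 kcal/mol, margin 2.0 kcal/mol. That margin comes from the steps counted, most of which lose a small molecule, and does not hold for every class: many steps that split a molecule take off about 18 kcal/mol. In this class by itself 93 steps are counted: a median correction of -15.5 kcal/mol, with four in five from -17.1 kcal/mol to -14.4 kcal/mol; this step's own correction lies inside that range. For a further step of the class: take 15.5 kcal/mol off its electronic reaction energy to obtain the one in free energy; margin 1.6 kcal/mol, as far as that range reaches from the median; a margin here is on the correction alone, not on the reaction energy's own accuracy. Here the rule by the count of molecules yields -3.1 kcal/mol and the calculation -4.3 kcal/mol: a gap of 1.2 kcal/mol, inside that rule's margin of 2.0 kcal/mol. By the class's median, 12.0 kcal/mol less 15.5 kcal/mol, the estimate for this step is -3.5 kcal/mol: a gap of 0.8 kcal/mol to the computed -4.3 kcal/mol, inside the class's margin of 1.6 kcal/mol; the nearer estimate is the class's.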